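Question: in the step `C/[N:6]=[C:5](\c1cccc(C#N)c1)[O:4][C:1](C)=O>>C[N:6]([C:5](c1cccc(C#N)c1)=[O:4])[C:1](C)=O`, which bonds change between the labelled atoms, and what barrier does the calculation give? In the reactant `C/[N:6]=[C:5](/[O:4][C:1](C)=O)c1cccc(C#N)c1`, N6 carries a methyl group and is joined by a double bond to C5. C5 also bears O4 and a phenyl ring, and that ring has a cyano group at the position meta to C5. O4 is joined by single bonds to C5 and C1. C1 is the carbonyl carbon of an acetyl group: it bears a methyl group and a doubly bonded oxygen that carries no label. The reactant is an imidate with an acetyl group on its oxygen. As drawn, from left to right, this step is a Mumm rearrangement. The step takes place within one molecule, and reactant and product are isomers. The reacting atoms make a chain of four, N6, C5, O4 and C1, and the step joins its two ends. N6-C1 forms as the new bond, and O4-C1 breaks, so the acetyl group passes from O4 to N6. C5-O4 rises to a double bond, and C5-N6 drops to a single bond. The cyanophenyl ring stays on C5 throughout, and the methyl group stays on N6. The product `C[C:1](=O)[N:6](C)[C:5](=[O:4])c1cccc(C#N)c1` is an imide: N6 now bears the methyl group, C5 and C1, each by a single bond, C5 is a carbonyl carbon with O4 as its oxygen, and C1 keeps its own carbonyl oxygen and methyl group while bonded to N6. Geometries from B3LYP-D3(BJ)/def2-SVP; on them electronic energies in the gas phase, barriers from the reactant at its lowest located minimum. From B3LYP-D3(BJ)/def2-SVP to ωB97M-V/def2-TZVP this step's barrier goes from 17.6 kcal/mol to 20.3 kcal/mol: by +2.7 kcal/mol. The 96 steps of its class computed alike show +1.9 kcal/mol in the median for that change, eight of ten between +0.8 kcal/mol and +2.7 kcal/mol: this step lies at the upper edge of that span. For a next step of this class computed alike: add the class's median to the barrier at B3LYP-D3(BJ)/def2-SVP and allow for 1.1 kcal/mol: in eight of ten or more of these steps the sum lay that near the barrier at ωB97M-V/def2-TZVP. This step's own sum, 19.5 kcal/mol, misses its barrier at ωB97M-V/def2-TZVP by 0.8 kcal/mol: within the allowance; with nothing added the two barriers lie 2.7 kcal/mol apart; this step is itself among the 96 steps counted.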